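Bonds to make and break in `CO[B:8](OC)[CH2:7][CH:4]=[CH2:6].C=C[CH:9]=[O:2]>>C=C[C@@H:9]([CH2:6][CH:4]=[CH2:7])[O:2][B:8](OC)OC`: C6-C9, B8-O2, C7-B8. As drawn, from left to right, this step is an allylboration of an aldehyde.

Left-hand molecule, `[CH2:6]=[CH:4][CH2:7][B:8](OC)OC`: a dimethyl ester of allylboronic acid. B8 carries two methoxy groups and a three-carbon allyl chain, attached through the methylene carbon C7. Going along the chain from boron: C7, then C4, which bears one hydrogen, then C6, a terminal methylene carbon double-bonded to C4. Right-hand molecule, `C=C[CH:9]=[O:2]`: propenal, an aldehyde. C9 is the carbonyl carbon, double-bonded to O2, and it bears one hydrogen and a vinyl group. The two carbons of that vinyl group carry no labels and change none of their bonds. Neither molecule has a formal charge.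

Now the changes, one at a time. C6-C9 forms, joining the terminal carbon of the allyl chain to the carbonyl carbon. B8-O2 forms and C7-B8 breaks, which takes boron off carbon and puts it on the aldehyde oxygen. O2-C9 drops to a single bond. C6-C4 drops to a single bond, and C4-C7 rises to a double bond. All of this happens in the same step. At the saddle point the reacting atoms form a ring of six atoms, a chair: B8, O2, C9, C6, C4, C7.

What is new in `[CH2:7]=[CH:4][CH2:6][C@H:9](C=C)[O:2][B:8](OC)OC`: C9 is a stereocentre bearing hydrogen, the vinyl group, O2 and C6. The allyl group now hangs on C9 through C6, with C7 as its terminal methylene carbon. B8 bears three oxygens, O2 and the two of the methoxy groups.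

Counted from the complex of the two partners: electronic energies, gas phase, geometries from B3LYP-D3(BJ)/def2-SVP throughout. At B3LYP-D3(BJ)/def2-SVP the saddle point lies 0.5 kcal/mol below the separated molecules and above the complex to which they first bind, 9.2 kcal/mol below them: the barriers here count from that complex. One caution: in a basis of this size each partner borrows the other's basis functions once the two are close, which lowers the complex and the transition state by a few kcal/mol against the separated molecules (basis-set superposition). 8.7 kcal/mol at B3LYP-D3(BJ)/def2-SVP, 11.7 kcal/mol at B3LYP-D3(BJ)/def2-TZVP: this step's barrier moves by +3.0 kcal/mol between the two. Of its class 112 steps are computed alike: for them that move has a median of +3.2 kcal/mol, and eight of ten lie between +2.5 kcal/mol and +3.6 kcal/mol: this step lies inside that span. Add the class's median to a barrier at B3LYP-D3(BJ)/def2-SVP: in eight of ten or more of these steps the sum lay within 0.7 kcal/mol of the barrier at B3LYP-D3(BJ)/def2-TZVP; on a next step of the class allow for as much. On this step itself 8.7 kcal/mol with the median added gives 11.9 kcal/mol, 0.2 kcal/mol from the 11.7 kcal/mol at B3LYP-D3(BJ)/def2-TZVP: within that allowance; with nothing added the two barriers lie 3.0 kcal/mol apart; this step is itself among the 112 steps counted.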